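Look at the bonds to be made in `Clc1ccc([CH:2]=[N+:5]=[N-:7])cc1.c1coc([C:8]#[CH:9])n1>>Clc1ccc([C@@H:2]2[N:5]=[N:7][CH:9]=[C:8]2c2ncco2)cc1`: C2-C8 and N7-C9. No bond is drawn as breaking, but two others change: C2-N5 drops to a single bond, and C8-C9, a triple bond on the left, stands as a double bond on the right. What does each end carry? C2 bears the chlorophenyl ring and its hydrogen, C8 bears the oxazole ring, and C9 is the terminal alkyne carbon. In the product, C2, N5, N7, C9 and C8 make up a new ring of five atoms.

As drawn, from left to right, this step is a 1,3-dipolar cycloaddition of a diazo compound to an alkyne.

At the saddle point the reacting atoms form a ring of five atoms. Where does that structure come from? The saddle point and the minima on both sides were optimised at B3LYP-D3(BJ)/def2-SVP, and every other level you meet here is a single point on those structures. Two questions are open. How high is the barrier at the level of the optimisation? And how far does the number differ from level to level?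

Energies are given in electronic energy at B3LYP-D3(BJ)/def2-SVP in the gas phase and a barrier is counted from the separated molecules, unless something else is named. For this step the calculation finds a barrier of 7.3 kcal/mol at B3LYP-D3(BJ)/def2-SVP in the gas phase, in electronic energy, above the separated molecules. And the balance of the whole step? It stands at a reaction energy of -54.8 kcal/mol at B3LYP-D3(BJ)/def2-SVP in the gas phase, in electronic energy, between the separate, relaxed molecules of the two sides. What does the dispersion term contribute to the barrier? At B3LYP-D3(BJ)/def2-SVP, in electronic energy, the D3(BJ) dispersion term lowers the barrier, counted from the separated molecules, by 8.5 kcal/mol.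

Now the dispersion term is taken out and the basis set stays. You then have a barrier of 15.8 kcal/mol at B3LYP/def2-SVP//B3LYP-D3(BJ)/def2-SVP in the gas phase, in electronic energy, above the separated molecules. For the two sides of the step, the same structures give a reaction energy of -47.0 kcal/mol at B3LYP/def2-SVP//B3LYP-D3(BJ)/def2-SVP in the gas phase, in electronic energy, between the separate, relaxed molecules of the two sides.

Next, change the basis set. Here you meet a barrier of 14.3 kcal/mol at B3LYP/6-31G(d)//B3LYP-D3(BJ)/def2-SVP in the gas phase, in electronic energy, above the separated molecules. Beside it stands a reaction energy of -51.0 kcal/mol at B3LYP/6-31G(d)//B3LYP-D3(BJ)/def2-SVP in the gas phase, in electronic energy, between the separate, relaxed molecules of the two sides. How large is the shift against the level of the optimisation? From B3LYP-D3(BJ)/def2-SVP to B3LYP/6-31G(d)//B3LYP-D3(BJ)/def2-SVP the barrier, counted from the separated molecules, rises by 7.0 kcal/mol; both barriers are in electronic energy in the gas phase.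

The last level changes both functional and basis set. What do you find there? The calculation arrives at a barrier of 13.5 kcal/mol at ωB97X-D/def2-TZVP//B3LYP-D3(BJ)/def2-SVP in the gas phase, in electronic energy, above the separated molecules. The two sides of the step come out at a reaction energy of -56.0 kcal/mol at ωB97X-D/def2-TZVP//B3LYP-D3(BJ)/def2-SVP in the gas phase, in electronic energy, between the separate, relaxed molecules of the two sides. And the shift? From B3LYP-D3(BJ)/def2-SVP to ωB97X-D/def2-TZVP//B3LYP-D3(BJ)/def2-SVP the barrier, counted from the separated molecules, rises by 6.2 kcal/mol; both barriers are in electronic energy in the gas phase.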